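Exam question: what has to happen, bond by bond, when the two molecules of `C=CC[N:7]=[N+:3]=[N-:1].C[C:6]#[C:9]Br>>C=CC[n:7]1[n:3][n:1][c:9](Br)[c:6]1C` become one?

The step drawn here, read from left to right, is a 1,3-dipolar cycloaddition of an azide to an alkyne.

Two bonds have to be made, N7-C6 and N1-C9, and no bond is drawn as breaking. The bonds N7-N3, N3-N1 and C6-C9 stay in place and are drawn differently on the two sides of the arrow: N7-N3 and N3-N1 are double bonds in the azide and ring bonds in the product, and C6-C9 is a triple bond in the alkyne and a ring bond in the product.

One molecule, `C=CC[N:7]=[N+:3]=[N-:1]`, is allyl azide. Its chain of three nitrogens runs N7, N3, N1. N7 carries the allyl group and no formal charge, N3 in the middle carries the formal positive charge, and N1 at the open end carries the formal negative charge and no substituent. The allyl group is a methylene attached to N7 with a carbon-carbon double bond at its other end, and that double bond is drawn the same on both sides of the arrow.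

The other molecule, `C[C:6]#[C:9]Br`, is an alkyne with a substituent on each end and no hydrogen on either: C6 carries a methyl group and C9 carries a bromine atom.

The drawing pairs the atoms in one definite way. N7, the end of the azide that carries the allyl group, meets C6, the carbon that carries the methyl group. N1, the open end, meets C9, the carbon that carries the bromine atom. N3 takes no new partner and remains between N7 and N1. No atom leaves.

The product, `C=CC[n:7]1[n:3][n:1][c:9](Br)[c:6]1C`, is new by one five-membered ring, a triazole of three nitrogens and two carbons, drawn with no formal charges. In it N7 bears the allyl group, C6 the methyl group and C9 the bromine atom.

In this class two molecules meet at the saddle point; level, geometries and harmonic frequencies: B3LYP-D3(BJ)/def2-SVP; ideal gases, 298.15 K, 1 atm each; barriers count from the separated molecules. Added here are the changes in zero-point energy and thermal enthalpy and the entropy term, which is minus the temperature times the change in entropy. A correction of +12.9 kcal/mol leads from 15.1 kcal/mol in electronic energy to 28.0 kcal/mol in free energy. Two molecules become one unit at the saddle point, so free motion turns into vibration: the entropy term alone comes to +12.6 kcal/mol. Over 132 counted reactions of the class: a median of +12.4 kcal/mol, +11.5 kcal/mol to +14.1 kcal/mol for four in five; here it lies inside that range. Among these reactions a correction of +12.4 kcal/mol brought the electronic barrier to the one in free energy, within a margin of 1.7 kcal/mol, in at least four cases in five. Here: 15.1 kcal/mol plus 12.4 kcal/mol makes 27.5 kcal/mol, against 28.0 kcal/mol computed: 0.5 kcal/mol apart, inside the margin.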